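Student: When the substrate meets the fluorobenzyl bromide, which bonds change, and how large is the barrier?

Tutor: Begin with the drawing: `c1cc[c:3]([O-:9])c2ccc(cc21)-c1ccc(OC)cc1.c1(F)ccc(cc1)[CH2:7][Br:8]>>c1cc(F)ccc1[CH2:7][O:9][c:3]1c2c(ccc1)cc(cc2)-c1ccc(cc1)OC.[Br-:8]`. On the left, O9 carries the negative charge and sits on C3, a ring carbon next to a ring-fusion carbon. The methoxyphenyl group stands on the other ring of that fused pair. C7 is a methylene carbon with Br8 on one side and a benzene ring on the other, and that ring bears fluorine opposite C7. As drawn, the step is a halide displacement at carbon by an aryloxide. As drawn, two bonds change: O9-C7 forms and C7-Br8 breaks.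

Three questions go to the transition state. How long are these two bonds there? What angle do O9, C7 and Br8 make? Which partner gives electrons?

Take the lengths. The calculation yields C7-Br8 of length 1.98 Å at the reactant end of the path, and alongside it stand lengths of 2.09 Å for O9-C7 and 2.46 Å for C7-Br8 at the saddle. For the new bond there is O9-C7 at 1.45 Å at the end of the path. The three atoms make an angle O9-C7-Br8 of 165° in the transition structure.

How far has each bond changed? Here, charges and Wiberg bond orders were computed with GFN2-xTB. The two bonds in question show a bond order of 0.28 for O9-C7 at the saddle and a bond order of 0.47 for C7-Br8. Beside them stands a bond order of 1.32 for C3-O9.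

Now the electrons: the substrate has given up charge at the transition state, and the fluorobenzyl bromide has taken up charge at the saddle point.

That leaves the height. The origin of the coordinates and energies is OrbMol v2, which is a neural network potential. For the energy, barriers start from the partners' complex, as gas-phase electronic energy, unless noted. The two partners face a barrier that comes to 12.4 kcal/mol. A single starting conformer stands behind the barrier. The potential imitates ωB97M-V/def2-TZVPD.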